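The groups around the reacting atoms stand plainly in `C/[C:1](c1cccc(C(F)(F)F)c1)=[S+:3]\[O-:5].FC(F)(F)[C:4]#[CH:6]>>C[C@:1]1(c2cccc(C(F)(F)F)c2)[S:3][O:5][C:4](C(F)(F)F)=[CH:6]1`. C1 carries a methyl group and an aryl ring with a trifluoromethyl group in the meta position, and it is double-bonded to S3, which holds O5. S3 bears a formal positive charge and O5 a formal negative one. In the other molecule C4 carries a trifluoromethyl group, while C6 is the terminal alkyne carbon with its hydrogen.

The step drawn here, read from left to right, is a 1,3-dipolar cycloaddition of a sulfine (a thiocarbonyl oxide) to an alkyne.

Partner A is `C/[C:1](=[S+:3]\[O-:5])c1cccc(C(F)(F)F)c1`, which bears C1, S3 and O5, and partner B is `[CH:6]#[C:4]C(F)(F)F`, which bears C4 and C6.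

Which bonds have to change? C1-C6 and O5-C4 are the two new bonds, and they close a ring of five atoms: C1, S3, O5, C4 and C6. C1-S3 drops to a single bond and C6-C4 drops to a double bond. The formal charges drawn on S3 and O5 are gone in the product.

What might one foresee from these structures? The forecaster reasoned that the methyl group and the aryl ring would make C1 the nucleophilic end of the dipole. It thought that the trifluoromethyl group on C4 would make C6 the better electrophilic site. It reasoned that oxygen would be the weaker nucleophilic end. From this one would expect C1-C6 to be further developed than O5-C4 at the transition state. The forecaster argued that a reactive dipole and an activated alkyne would help the barrier. It expected the quaternary carbon forming at C1 and the meta trifluoromethyl group to work against it. It guessed a length for each forming bond and a height for the barrier above the prereactive complex.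

How far apart are the closing atoms at the saddle point? The optimised structure, with a single imaginary frequency of 438i cm-1, has C1-C6 at 2.25 Å and O5-C4 at 2.08 Å at the transition state. On the carbon-carbon distance, the forecast of 2.15 Å for C1-C6 was 0.10 Å too short, which counts as a hit. The forecast of 2.40 Å for O5-C4 was 0.32 Å too long. For comparison, the finished ring has C1-C6 measuring 1.52 Å at the product end of the path and O5-C4 measuring 1.35 Å.

How far has each forming bond come by then? On this count, the bond orders are of Wiberg's kind, in the IAO basis and the charges are IAO charges, at B3LYP-D3(BJ)/def2-SVP. C1-C6 has covered 31% of the way to its product bond order at the transition state, and O5-C4 has covered 28% of the way to its product bond order. The bond order of C1-C6 at the transition state, 0.32, and that of O5-C4, 0.31, are about the same, and the pair shows a synchronicity of 0.94 at the transition state. The other three ring bonds stand at a C1-S3 bond order of 1.26 at the transition state, a C6-C4 bond order of 2.48 and an S3-O5 bond order of 1.15. As to the balance between the two forming bonds, the blind forecast that C1-C6 would be further along than O5-C4 at the transition state stays open: the calculation does not settle it.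

Where does that put the saddle point along the path? On average the two forming bonds stand at 30% of their change in bond order at the transition state, and the saddle point is early. The path has a single stage.

How much charge passes between the partners at this point? Partner A has given up 0.04 e of charge at the transition state, and partner B has taken up 0.04 e of charge at the transition state.

How high is the climb? What follows is electronic energy with zero-point energy at M06-2X/def2-TZVP on geometries from B3LYP-D3(BJ)/def2-SVP in the gas phase wherever nothing else is named, with each barrier counted from the complex of the two partners. The calculation arrives at a 24.0 kcal/mol barrier in electronic energy with zero-point energy above the complex of the two partners at M06-2X/def2-TZVP//B3LYP-D3(BJ)/def2-SVP in the gas phase. The blind forecast of 24.0 kcal/mol for the barrier in electronic energy with zero-point energy above the complex of the two partners at M06-2X/def2-TZVP//B3LYP-D3(BJ)/def2-SVP in the gas phase was exactly right, which counts as a hit.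

What does it cost to bend each partner into shape, and what comes back from their contact? The 13.2 kcal/mol of electronic energy to distort partner A, the 10.0 kcal/mol of electronic energy to distort partner B and the electronic interaction energy of -12.5 kcal/mol between them add up to the barrier of 10.7 kcal/mol in electronic energy above the separated molecules at B3LYP-D3(BJ)/def2-SVP in the gas phase.

Where does the step end? The path closes on the ring `C[C@@]1(c2cccc(C(F)(F)F)c2)C=C(C(F)(F)F)OS1`, with a reaction energy of -44.2 kcal/mol in electronic energy with zero-point energy between the minima at the two ends of the path at M06-2X/def2-TZVP//B3LYP-D3(BJ)/def2-SVP in the gas phase.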